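A: The forecaster could see the drawn structures, the two bonds that break, the level and the medium. It could see no number of the calculation: no energy, no length, no bond order.

B: Then show me what it had in front of it.

A: Here is the step, left to right: `O=[S@:6]1[O:5][CH2:3][CH:7]=[CH:1][C@@H:9]1c1ncco1>>O=[S:6]=[O:5].c1coc(/[CH:9]=[CH:1]/[CH:7]=[CH2:3])n1`

B: What kind of step is that?

A: The step drawn here, read from left to right, is a retro-hetero-Diels-Alder loss of sulfur dioxide from a sultine to a diene.

B: Walk me through the drawing.

A: The ring on the left has six atoms: S6, O5, C3, C7, C1 and C9. S6 holds O5 in the ring and a second oxygen outside it. C3 is a methylene carbon joined to O5 and C7. C9 is joined to S6 and C1, and it carries the oxazole ring through the carbon between that ring's oxygen and nitrogen.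

B: And what must change?

A: C9-S6 breaks and C3-O5 breaks, which frees sulfur dioxide. O5-S6 rises to a double bond. In the carbon chain, C9-C1 and C7-C3 rise to double bonds, and C1-C7 drops to a single bond. The oxazole ring ends up on one end of the diene, and C3 becomes the methylene end.

B: What did the forecaster make of the two breaking bonds?

A: The forecaster reasoned that the carbon-sulfur bond would be longer and weaker than the carbon-oxygen bond. It expected the oxazolyl group on C9 to delocalize radical or cationic character developing there as sulfur departs. On those lines it expected C9-S6 to be stretched very far at the transition state. The forecaster thought C3 would gain no such help, so it expected C3-O5 to be stretched less.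

B: And the height of the barrier?

A: The forecaster reasoned that a cyclic ester of this kind would be labile. It expected conjugation of the forming diene with the oxazole ring to ease the barrier further.

B: Where on the path did it place the transition state?

A: It expected both bonds to be long and the diene to be still short of planar there, so it judged the transition state to be central.

B: Now the calculation. What are the terms for its energies?

A: Unless something else is named, an energy here is a free energy (low modes after Grimme, 1 M) at ωB97M-V/def2-TZVP on geometries from B3LYP-D3(BJ)/def2-SVP in the gas phase, and a barrier is counted from the reactant at its lowest located minimum.

B: How high is the climb, then?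

A: The climb comes out as a barrier of 21.7 kcal/mol in free energy (low modes after Grimme, 1 M) above the reactant at its lowest located minimum at ωB97M-V/def2-TZVP//B3LYP-D3(BJ)/def2-SVP in the gas phase. The blind forecast of 24.0 kcal/mol for the barrier in free energy (low modes after Grimme, 1 M) above the reactant at its lowest located minimum at ωB97M-V/def2-TZVP//B3LYP-D3(BJ)/def2-SVP in the gas phase came out 2.3 kcal/mol too high.

B: And where do the two sides end up?

A: For the whole step the calculation has a reaction energy of -11.9 kcal/mol in free energy (low modes after Grimme, 1 M) between the separate, relaxed molecules of the two sides at ωB97M-V/def2-TZVP//B3LYP-D3(BJ)/def2-SVP in the gas phase.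

B: On to the geometry. Take the carbon-sulfur bond.

A: The path opens with C9-S6 at 1.98 Å at the reactant end of the path and reaches C9-S6 at 2.49 Å at the transition state. The forecast of 2.45 Å for C9-S6 came out 0.04 Å too short, which counts as a hit.

B: And the carbon-oxygen bond?

A: Here the path runs from C3-O5 at 1.45 Å at the reactant end of the path to C3-O5 at 1.87 Å at the transition state. The forecast of 2.05 Å for C3-O5 came out 0.18 Å too long.

B: How far have the bonds come at that point?

A: A word on terms: by bond order is meant the Wiberg bond order in the IAO basis, by charge the IAO charge, at B3LYP-D3(BJ)/def2-SVP. The bond order of C9-S6 at the transition state, 0.30, is smaller than that of C3-O5, 0.47. C9-S6 stands at 60% of its change in bond order at the transition state, and C3-O5 stands at 48% of its change in bond order. The two breaking bonds have made 54% of their change in bond order on average.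

B: What about the carbon chain and the sulfur end?

A: The optimised structure has a bond order of 1.37 for C9-C1, a bond order of 1.34 for C7-C3 and a bond order of 1.47 for C1-C7. At the sulfur end stands a bond order of 1.10 for O5-S6.

B: How many stages does the path have, and where does the transition state sit?

A: Along the path the bonds change in one stage. The blind forecast that the transition state would be central holds: the transition state is central.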